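I start with the drawing. `C[C:3](=[CH2:6])[C:4](Cl)=[CH2:9].FC[CH:8]=[O:5]>>C[C:3]1=[C:4](Cl)[CH2:9][O:5][C@H:8](CF)[CH2:6]1`

I look at what sits on the reacting atoms. C6 and C9 are the two methylene ends of a diene. C6 hangs on C3, and C3 carries a methyl group. C9 hangs on C4, and in this drawing C4 carries a chlorine atom. The other molecule is `[O:5]=[CH:8]CF`. Its C8 is the aldehyde carbon, which bears a fluoromethyl group and one hydrogen, and O5 is the carbonyl oxygen on C8.

Two bonds must form: C6-C8 and C9-O5. At the transition state the reacting atoms form a ring of six atoms. C3-C4 rises to a double bond. C3-C6, C4-C9 and C8-O5 drop to single bonds. The ring closes in `CC1=C(Cl)CO[C@H](CF)C1`.

What changes from member to member? The aldehyde stays. The methyl group on C3 stays. Only the group on C4 differs. The other three dienes are `[CH2:6]=[C:3](C)[C:4](=[CH2:9])OC`, `[CH2:6]=[C:3](C)[C:4](=[CH2:9])F` and `[CH2:6]=[C:3](C)[C:4](=[CH2:9])C(=O)OC`. I sort them by the atom attached to C4. Chloro and fluoro put a halogen atom there. Methoxy puts an oxygen atom there. Methoxycarbonyl puts a carbon atom there, the carbon of an ester group. In every member C4 is joined directly to C9, and C6 is reached through C3.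

Now the expectation from the structures alone. The forecaster reasoned that the aldehyde was the electron-poor partner. It thought that the barrier would depend mainly on how easily the diene gave up electron density. The forecaster argued that methoxy would be the strongest donor into the diene. The forecaster judged that chlorine would cost the diene less reactivity than fluorine because the inductive pull of fluorine would be stronger. The ester group was expected to drain the diene. The forecaster concluded that the barrier would rise from methoxy through chloro and fluoro to methoxycarbonyl.

I need numbers now. Unless something else is named, an energy here is an electronic energy at ωB97M-V/def2-TZVP on geometries from B3LYP-D3(BJ)/def2-SVP in the gas phase and a barrier is counted from the separated molecules.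

On the sequence of the four, the blind forecast that the barriers would rise in the order the methoxy member, the chloro member, the fluoro member and the methoxycarbonyl member does not hold: in rising order of the barrier in electronic energy above the separated molecules at ωB97M-V/def2-TZVP//B3LYP-D3(BJ)/def2-SVP in the gas phase: the methoxycarbonyl member, 16.7 kcal/mol; the chloro member, 21.1 kcal/mol; the fluoro member, 23.9 kcal/mol, and the methoxy member, 24.2 kcal/mol, about the same. The spread comes to a range of 7.5 kcal/mol between the lowest and the highest value of the barrier in electronic energy above the separated molecules at ωB97M-V/def2-TZVP//B3LYP-D3(BJ)/def2-SVP in the gas phase in the series.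

Now the reaction energies. In rising order of the reaction energy in electronic energy between the separate, relaxed molecules of the two sides at ωB97M-V/def2-TZVP//B3LYP-D3(BJ)/def2-SVP in the gas phase: the methoxycarbonyl member, -34.5 kcal/mol; the chloro member, -32.2 kcal/mol; the fluoro member, -29.1 kcal/mol; the methoxy member, -25.6 kcal/mol.

Does the reaction energy go along with the barrier here?

Among the four members, in every pair that differs in both, the lower barrier in electronic energy above the separated molecules at ωB97M-V/def2-TZVP//B3LYP-D3(BJ)/def2-SVP in the gas phase goes with the lower reaction energy between the separate, relaxed molecules of the two sides.

Next comes the C6-C8 distance at the transition state. In rising order of the length of C6-C8 at the transition state: the methoxy member, 1.91 Å; the fluoro member, 1.97 Å; the chloro member, 2.01 Å; the methoxycarbonyl member, 2.08 Å.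

Does that distance go along with the barrier?

Among the four members, in every pair that differs in both, the lower barrier in electronic energy above the separated molecules at ωB97M-V/def2-TZVP//B3LYP-D3(BJ)/def2-SVP in the gas phase goes with the longer C6-C8 distance at the transition state.

Now the C9-O5 distance at the same point. In rising order of the length of C9-O5 at the transition state: the methoxycarbonyl member, 2.04 Å; the chloro member, 2.08 Å; the fluoro member, 2.14 Å, and the methoxy member, 2.16 Å, about the same.

And does this distance go along with the barrier?

Among the four members, in every pair that differs in both, the lower barrier in electronic energy above the separated molecules at ωB97M-V/def2-TZVP//B3LYP-D3(BJ)/def2-SVP in the gas phase goes with the shorter C9-O5 distance at the transition state.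

Bond orders come next. Bond orders are Wiberg bond orders in the IAO basis, at B3LYP-D3(BJ)/def2-SVP.

I take the methoxycarbonyl member. C6-C8 has made 42% of its change in bond order at the transition state of the methoxycarbonyl member, and C9-O5 has made 35% of its change in bond order. The transition state of the methoxycarbonyl member is early.

I move to the methoxy member. C6-C8 has made 54% of its change in bond order at the transition state of the methoxy member, and C9-O5 has made 31% of its change in bond order. At the transition state of the methoxy member, C9-O5 is less advanced than C6-C8, and the transition state of the methoxy member is central.

The fluoro member is the one I check now. At the transition state of the fluoro member, C9-O5 is less advanced than C6-C8, and the transition state of the fluoro member is central.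

One question remains: how evenly do the two new bonds grow in each member? In rising order of the synchronicity at the transition state: the methoxy member, 0.72, and the fluoro member, 0.77, about the same; the chloro member, 0.83; the methoxycarbonyl member, 0.91.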